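The forecaster saw the structures of both molecules and was told which bonds change. It saw no number of the calculation: no energy, no length, no bond order, no charge. The reaction as drawn is `COC(=O)C[N+:5](=[CH2:1])[O-:4].CC(=O)N[CH:9]=[CH2:7]>>COC(=O)C[N:5]1[CH2:1][CH2:7][C@@H:9](NC(C)=O)[O:4]1`. As drawn, from left to right, this step is a 1,3-dipolar cycloaddition of a nitrone to an alkene. Partner A is `[CH2:1]=[N+:5]([O-:4])CC(=O)OC`, which bears C1, O4 and N5, and partner B is `[CH2:7]=[CH:9]NC(C)=O`, which bears C7 and C9.

What do the drawings themselves say? C1 is a methylene end, joined by a double bond to N5. N5 bears the positive formal charge, O4 with its negative formal charge, and a methylene that carries the ester group. In partner B, C7 is the terminal methylene of the double bond and C9 carries the acetamido group. C1-C7 and O4-C9 form, C1-N5 and C7-C9 each drop to a single bond, and the product holds a five-membered ring of N5, C1, C7, C9 and O4.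

Which forming bond should be the shorter one at the transition state? The forecaster reasoned that the acetamido nitrogen would push electron density onto C7. The forecaster judged the unsubstituted C1 to be accessible and electrophilic. The forecaster thought the ester group one carbon from the nitrogen would make the dipole somewhat electron-poor. C7 would then attack C1, and O4 would close onto C9, which should carry a partial positive charge. The forecaster concluded that C1-C7 should be the shorter of the two forming bonds.

How far along the path should the transition state stand? The forecaster reasoned that two pi bonds would be traded for two sigma bonds and that the step should be strongly exergonic. An early transition state should go with that, with both forming bonds still long.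

How high should the barrier be? The forecaster thought the electronic barrier would stay small for a small nitrone and an activated alkene. The forecaster argued that bringing two molecules together should cost considerable entropy, and that this cost would raise the barrier in free energy.

Now the calculation. What lengths do the forming bonds have at the saddle point? The optimised structure has a C1-C7 distance of 2.11 Å at the transition state. The forecast of 2.16 Å for C1-C7 was 0.05 Å too long, which counts as a hit. On the oxygen side the same structure shows an O4-C9 distance of 2.28 Å. The forecast of 2.38 Å for O4-C9 was 0.10 Å too long, which counts as a hit. For scale, the finished ring has a C1-C7 distance of 1.55 Å at the product end of the path and an O4-C9 distance of 1.44 Å.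

The bond orders are of Wiberg's kind, in the IAO basis and the charges are IAO charges, at B3LYP-D3(BJ)/def2-SVP. How far have the bonds come at the saddle point? The forming bonds stand at C1-C7 with a bond order of 0.44 at the transition state and O4-C9 with a bond order of 0.26. The bonds already present in the partners show C1-N5 with a bond order of 1.35, C7-C9 with a bond order of 1.47 and N5-O4 with a bond order of 1.20. C1-C7 has made 44% of its change in bond order, and O4-C9 has made 28% of its change in bond order. On average the two forming bonds stand at 36% of their change in bond order. The blind forecast that the transition state would be early holds: the saddle point is early.

How much charge has passed between the partners by then? Partner B has given up 0.07 e of charge at the transition state, and partner A has taken up 0.07 e of charge at the transition state.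

What does it cost to reach this structure? Unless something else is named, barriers are counted from the separated molecules and given in free energy (low modes after Grimme, 1 atm), in the gas phase, at ωB97M-V/def2-TZVP//B3LYP-D3(BJ)/def2-SVP. Bending the partners into their shapes costs energy on both sides: the electronic distortion energy of partner A at B3LYP-D3(BJ)/def2-SVP in the gas phase, 16.8 kcal/mol, is larger than that of partner B, 10.3 kcal/mol. The partners in contact show an electronic interaction energy of -26.2 kcal/mol between the two distorted partners at the transition state at B3LYP-D3(BJ)/def2-SVP in the gas phase.

What lies at the far end of the step? Across the whole step the calculation places a -20.6 kcal/mol reaction energy between the separate, relaxed molecules of the two sides, in free energy (low modes after Grimme, 1 atm) at ωB97M-V/def2-TZVP//B3LYP-D3(BJ)/def2-SVP in the gas phase.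

How high is the pass on the way there? It comes out as a 26.2 kcal/mol barrier above the separated molecules, in free energy (low modes after Grimme, 1 atm) at ωB97M-V/def2-TZVP//B3LYP-D3(BJ)/def2-SVP in the gas phase. The blind forecast of 21.5 kcal/mol for the barrier in free energy (low modes after Grimme, 1 atm) above the separated molecules at ωB97M-V/def2-TZVP//B3LYP-D3(BJ)/def2-SVP in the gas phase was 4.7 kcal/mol too low.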